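`C=C/[CH:1]=[N+:6](/C)[O-:7].CC/[CH:2]=[N:9]/C`

Question: what does replacing the vinyl group on C1 of the dipole with a cyano group do to its cycloaddition with an imine?

The single change sits on C1: the vinyl member carries a vinyl group there, and the cyano member carries a cyano group. The dipoles are `C=C/[CH:1]=[N+:6](/C)[O-:7]` and `C/[N+:6]([O-:7])=[CH:1]/C#N`, and in each of them C1 is double-bonded to N6, which also bears a methyl group and the oxygen O7. The imine partner in both reactions is `CC/[CH:2]=[N:9]/C`, with an ethyl group on C2 and a methyl group on N9.

The reactions as drawn are `C=C/[CH:1]=[N+:6](/C)[O-:7].CC/[CH:2]=[N:9]/C>>C=C[C@H:1]1[N:6](C)[O:7][C@@H:2](CC)[N:9]1C` and `C/[N+:6]([O-:7])=[CH:1]/C#N.CC/[CH:2]=[N:9]/C>>CC[C@H:2]1[O:7][N:6](C)[C@@H:1](C#N)[N:9]1C`. In each, C1-N9 forms and O7-C2 forms, so a ring closes through C1, N6, O7, C2 and N9. C1-N6 drops to a single bond, and N9-C2 drops to a single bond. The varied group therefore stands directly on an atom that gains a bond, and on neither atom of O7-C2.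

This leaves three questions. How high is the barrier for each member? Does the change at C1 show up in the bond that C1 makes, or also in the new bond at the other end of the dipole? Where does each step end?

The barrier comes first. Here the level is ωB97M-V/def2-TZVP//B3LYP-D3(BJ)/def2-SVP in the gas phase, energies are told in electronic energy and a barrier is measured from the separated molecules, save where something else is named. Going from the vinyl member to the cyano member lowers the barrier in electronic energy above the separated molecules at ωB97M-V/def2-TZVP//B3LYP-D3(BJ)/def2-SVP in the gas phase by 1.2 kcal/mol, from 15.6 kcal/mol to 14.4 kcal/mol.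

Next come the two transition states. Each is exo, and in each the reacting atoms form a ring of five atoms. The bond to ask about next is C1-N9, the new bond on the carbon that carries the varied group. Then comes O7-C2, at the far end of the dipole. How long is each bond at the transition state, how far has each come, and how evenly do the two change? By bond order is meant the Wiberg bond order in the IAO basis, at B3LYP-D3(BJ)/def2-SVP. On these questions the calculation finds that the two members are about the same in the C1-N9 distance, the O7-C2 distance, the mean share of their change in bond order that the two forming bonds have made and the synchronicity, all at the transition state.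

Where on the path does the saddle point stand? In the calculation, the transition state is central in both members.

Now the end of the step. The products are `C=C[C@H:1]1[N:6](C)[O:7][C@@H:2](CC)[N:9]1C` and `CC[C@H:2]1[O:7][N:6](C)[C@@H:1](C#N)[N:9]1C`, the same ring with the varied group still on C1. For these two products, the reaction energy in electronic energy between the separate, relaxed molecules of the two sides at ωB97M-V/def2-TZVP//B3LYP-D3(BJ)/def2-SVP in the gas phase for the vinyl member, -21.1 kcal/mol, is higher than that for the cyano member, -25.9 kcal/mol.

For a second view of the two barriers, the barrier in electronic energy above the separated molecules at B3LYP-D3(BJ)/def2-SVP in the gas phase for the vinyl member, 13.8 kcal/mol, is higher than that for the cyano member, 11.8 kcal/mol.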